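`C=[CH:9][C:2](=O)/[CH:5]=[CH:4]\N`

The single change is the group on C4: an amino group in `C=CC(=O)/C=C\N`, a hydroxy group in `C=CC(=O)/C=C\O`. Everything else in the two reactants is drawn alike. With labels on the reacting atoms the amino member reads `C=[CH:9][C:2](=O)/[CH:5]=[CH:4]\N>>C=[CH:9][C@@H:4](N)[CH:5]=[C:2]=O`.

Reading the structures: in the reactant C9, the inner carbon of the vinyl group, is bonded to the carbonyl carbon C2. In the product C9 is bonded to C4. C4-C9 forms and C2-C9 breaks. C2-C5 rises to a double bond, which leaves a ketene unit at C2, and the double bond of the reactant between C4 and C5 is drawn single in the product. The reacting atoms C2, C5, C4 and C9 form a ring of four atoms at the transition state. The varied group sits directly on C4, an atom that takes on a new bond.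

What does the swap on C4 do to the barrier? How far has each of the two bonds to C9 changed at the saddle point? What charge sits on C4 there, and what does the product cost?

A word on conventions before any energy: energies are given in electronic energy at B3LYP-D3/TZVP in the gas phase, unless something else is named, and a barrier is counted from the reactant as the data set optimised it on its own. The energies are the RGD1 data set's own, at B3LYP-D3/TZVP; the set assigned each saddle point to its reaction with a trained classifier and reports no path followed from any of them at a DFT level; bond orders and charges are ours, at B3LYP-D3(BJ)/def2-SVP on the data set's geometries. The calculation gives this for the swap: going from the amino member to the hydroxy member raises the barrier in electronic energy at B3LYP-D3/TZVP in the gas phase (above the reactant as the data set optimised it on its own) by 3.6 kcal/mol, from 73.4 kcal/mol to 77.0 kcal/mol.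

Now the two saddle points, side by side. For what follows, the charges are IAO charges and the bond orders are of Wiberg's kind, in the IAO basis, at B3LYP-D3(BJ)/def2-SVP on the data set's geometries. The group stands on C4, and the new bond to that atom is C4-C9. The calculation finds that the two members are about the same in the share of its change in bond order that C4-C9 has made, the charge on C9 and the charge on C2, all at the transition state. The other bond to C9 is the one to the carbonyl carbon, and for it the calculation finds that the share of its change in bond order that C2-C9 has made at the transition state of the hydroxy member, 39%, is smaller than that at the transition state of the amino member, 47%. Next comes the carbon that carries the group, where the calculation finds that the charge on C4 at the transition state of the amino member, 0.11 e, is more negative than that at the transition state of the hydroxy member, 0.21 e. On the position of the saddle point between the two sides, the calculation finds that the transition state is central in both members. What remains is the cost of the ketene product, and here the calculation finds that the reaction energy in electronic energy at B3LYP-D3/TZVP in the gas phase (between the molecules of the two sides, each as the data set optimised it on its own) for the hydroxy member, 21.8 kcal/mol, is lower than that for the amino member, 24.6 kcal/mol.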